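Which bonds have to be made and which broken, by atom label, in `C[c:3]1[n:8][n:5][cH:7][n:1][n:9]1.CO[CH:4]=[CH2:11]>>CO[C@H:4]1[C@:3]2(C)[N:8]=[N:5][C@@H:7]([N:1]=[N:9]2)[CH2:11]1`? As drawn, from left to right, this step is a Diels-Alder reaction of an azine with an alkene. The bonds to be made are C3-C4 and C7-C11, and none breaks outright. On the left stand two molecules. The azine `C[c:3]1[n:8][n:5][cH:7][n:1][n:9]1` is a six-membered ring of four nitrogen atoms and two carbon atoms; C3 and C7 are linked through N8 and N5 on one side and through N9 and N1 on the other. C3 carries a methyl group and C7 a hydrogen. The alkene `[CH2:11]=[CH:4]OC` has its double bond between C4 and C11; C4 carries a methoxy group and a hydrogen, C11 two hydrogens. On the right stands one molecule, the bicyclic adduct `CO[C@@H:4]1[CH2:11][C@H:7]2[N:5]=[N:8][C@:3]1(C)[N:9]=[N:1]2`, in which three bridges of two atoms each link C3 and C7: N8-N5, N9-N1 and C4-C11. C4-C11 drops to a single bond. C3-N8, C3-N9, N5-C7 and N1-C7 each drop to a single bond, and N8-N5 and N9-N1 each rise to a double bond. C3, bearing the methyl group, is bonded to C4, bearing the methoxy group; C7, bearing the hydrogen, is bonded to C11. Reaction energies are differences between the separate, relaxed molecules of the two sides; the energies are electronic, in the gas phase; one set of geometries, optimised at B3LYP-D3(BJ)/def2-SVP, serves both levels. From M06-2X/def2-TZVP to ωB97M-V/def2-TZVP this step's reaction energy goes from -18.0 kcal/mol to -20.7 kcal/mol, a shift of -2.7 kcal/mol. Over 586 counted steps of this class, the median shift is -3.1 kcal/mol and eight of ten fall between -3.7 kcal/mol and -2.6 kcal/mol; among those counted, this step lies inside that span. Given a further step of the class, the reaction energy at ωB97M-V/def2-TZVP is estimated as the one at M06-2X/def2-TZVP less 3.1 kcal/mol, allowing 0.6 kcal/mol, as far as that span reaches from the median; that margin is on the change of level alone. For this step the rule yields -18.0 kcal/mol less 3.1 kcal/mol, that is -21.1 kcal/mol; at ωB97M-V/def2-TZVP the calculation gives -20.7 kcal/mol, 0.4 kcal/mol away, inside the margin.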